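Student: Which bonds have to be made and broken in `C/[C:7](O)=[C:3](/N)[CH:8]=O>>C[CH:7](O)[C:3](N)=[C:8]=O`, and what does the barrier of this step come to in two kinds of calculation?

Tutor: C7-H8 has to be made and C8-H8 has to be broken. A class here gathers steps in which the same bonds change; in this step a carbon-hydrogen bond forms, a carbon-hydrogen bond breaks, a carbon-carbon single bond becomes a double bond and a carbon-carbon double bond becomes a single bond; its fellow members are steps that start from one molecule, from a public data set, recomputed here. In the steps of one class the same bonds change and the same ones share an atom; the members have at most 8 non-hydrogen atoms. The reactant `C/[C:7](O)=[C:3](/N)[CH:8]=O` is one open-chain molecule, an enol and an aldehyde at once. Its C7 carries a methyl group and a hydroxyl group and is double-bonded to C3. C3 carries an amino group and a single bond to C8, the aldehyde carbon. C8 holds its oxygen by a double bond and bears H8. With H8 passing from C8 to C7, C3-C8 rises to a double bond and C7-C3 drops to a single bond. At the saddle point the reacting atoms C7, C3, C8 and H8 form a ring of four atoms. The product `C[CH:7](O)[C:3](N)=[C:8]=O` is a ketene: C8 now bears no hydrogen, and C7 is a carbon with four single bonds, to C3, the former H8, its methyl group and its hydroxyl group. Both barriers are electronic energies in the gas phase, counted from the minimum at the reactant end of the path, on geometries from B3LYP-D3(BJ)/def2-SVP. The barrier of this step: 67.8 kcal/mol at M06-2X/def2-TZVP; 66.6 kcal/mol at ωB97M-V/def2-TZVP; the move, -1.2 kcal/mol. Eight of ten of the 194 steps of its class computed alike show a move between -1.9 kcal/mol and -0.7 kcal/mol, with a median of -1.3 kcal/mol: this step lies inside that span. For a next step of this class computed alike, add the class's median to its barrier at M06-2X/def2-TZVP and allow 0.6 kcal/mol either way for the barrier at ωB97M-V/def2-TZVP: it held in eight of ten or more of these steps. Taken as it is, this step's barrier at M06-2X/def2-TZVP misses the one at ωB97M-V/def2-TZVP by 1.2 kcal/mol; the sum with the median, 66.5 kcal/mol, is 0.1 kcal/mol off, within the allowance. This step is itself among the 194 steps counted.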